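`C[N:4]=[N+:2]=[N-:7].C1COC(C[C:6]#[CH:8])O1`

A methyl group sits on N4, one end of the azide chain. The central nitrogen N2 carries the formal positive charge and the far end N7 the formal negative charge. On the alkyne, C6 bears a methylene group that leads on to a ring with two oxygen atoms, and C8 bears only hydrogen. The step as drawn is `C[N:4]=[N+:2]=[N-:7].C1COC(C[C:6]#[CH:8])O1>>C[n:4]1[n:2][n:7][cH:8][c:6]1CC1OCCO1`. Two bonds form, N4-C6 and N7-C8, and in the product the methyl group and the side chain stand on the neighbouring ring atoms N4 and C6.

As drawn, from left to right, this step is a 1,3-dipolar cycloaddition of an azide to an alkyne.

The forecaster judged both substituents to be simple saturated alkyl groups. It reasoned that the alkyne was unactivated and that the azide was an ordinary one. It thought both frontier orbital pairs poorly matched. It expected the bending of the linear azide and of the alkyne to be the main cost of the barrier. It also expected the adjacent methyl group and side chain to add slightly to that cost. For the overall energy, the forecaster reasoned that two pi bonds would be traded for two new sigma bonds. It expected the new aromatic ring and the loss of the energy-rich azide to release energy as well.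

In what comes next, energies are given in electronic energy at ωB97M-V/def2-TZVP//B3LYP-D3(BJ)/def2-SVP in the gas phase and a barrier is counted from the separated molecules, unless something else is named. The calculation finds a barrier of 19.1 kcal/mol above the separated molecules, in electronic energy at ωB97M-V/def2-TZVP//B3LYP-D3(BJ)/def2-SVP in the gas phase. The blind forecast of 26.5 kcal/mol for the barrier in electronic energy above the separated molecules at ωB97M-V/def2-TZVP//B3LYP-D3(BJ)/def2-SVP in the gas phase was 7.4 kcal/mol too high.

That count starts from one zero, and the reactant end of the path offers another, a minimum in which the two molecules lie side by side. From there the same saddle point carries a barrier of 23.8 kcal/mol above the complex of the two partners, in electronic energy at ωB97M-V/def2-TZVP//B3LYP-D3(BJ)/def2-SVP in the gas phase. Counted from the complex of the two partners the barrier in electronic energy at B3LYP-D3(BJ)/def2-SVP in the gas phase is 7.1 kcal/mol higher than counted from the separated molecules. One caution: in a basis of this size each partner borrows the other's basis functions once the two are close, which lowers the complex and the transition state by a few kcal/mol against the separated molecules (basis-set superposition).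

The saddle point can also be held fixed while the method of the energy is exchanged. Here, on the geometries optimised at B3LYP-D3(BJ)/def2-SVP, the saddle point's and those of the minima on both sides, the barrier in electronic energy above the separated molecules in the gas phase comes to 12.0 kcal/mol at B3LYP-D3(BJ)/def2-SVP, 18.3 kcal/mol at B3LYP/6-31G(d), 16.3 kcal/mol at M06-2X/6-31G(d), 21.2 kcal/mol at ωB97X-D/def2-TZVP and 19.1 kcal/mol at ωB97M-V/def2-TZVP. Of the shifts against the level of the geometries, the first is this: in electronic energy in the gas phase, the change from B3LYP-D3(BJ)/def2-SVP to B3LYP/6-31G(d)//B3LYP-D3(BJ)/def2-SVP raises the barrier, counted from the separated molecules, by 6.3 kcal/mol. Next, in electronic energy in the gas phase, the change from B3LYP-D3(BJ)/def2-SVP to M06-2X/6-31G(d)//B3LYP-D3(BJ)/def2-SVP raises the barrier, counted from the separated molecules, by 4.3 kcal/mol. Finally, in electronic energy in the gas phase, the change from B3LYP-D3(BJ)/def2-SVP to ωB97X-D/def2-TZVP//B3LYP-D3(BJ)/def2-SVP raises the barrier, counted from the separated molecules, by 9.2 kcal/mol.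

The continuum media come last. For the polar medium, going from the gas phase to a conductor-like polarizable continuum model of acetonitrile at B3LYP-D3(BJ)/def2-SVP, in electronic energy, raises the barrier, counted from the separated molecules, by 2.9 kcal/mol, and going from the gas phase to the SMD (solvation model based on density) continuum model of acetonitrile at B3LYP-D3(BJ)/def2-SVP, in electronic energy, raises the barrier, counted from the separated molecules, by 1.8 kcal/mol. For the other medium, going from the gas phase to a conductor-like polarizable continuum model of toluene at B3LYP-D3(BJ)/def2-SVP, in electronic energy, raises the barrier, counted from the separated molecules, by 1.7 kcal/mol, and going from the gas phase to the SMD (solvation model based on density) continuum model of toluene at B3LYP-D3(BJ)/def2-SVP, in electronic energy, moves the barrier, counted from the separated molecules, by 0.2 kcal/mol: the two values count as about the same.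

The step ends in a -73.7 kcal/mol reaction energy between the minima at the two ends of the path, in electronic energy at ωB97M-V/def2-TZVP//B3LYP-D3(BJ)/def2-SVP in the gas phase. The geometry's own level gives a -72.2 kcal/mol reaction energy between the minima at the two ends of the path, in electronic energy at B3LYP-D3(BJ)/def2-SVP in the gas phase. The two sides also show a -78.4 kcal/mol reaction energy between the separate, relaxed molecules of the two sides, in electronic energy at ωB97M-V/def2-TZVP//B3LYP-D3(BJ)/def2-SVP in the gas phase. The blind forecast of -63.0 kcal/mol for the reaction energy in electronic energy between the separate, relaxed molecules of the two sides at ωB97M-V/def2-TZVP//B3LYP-D3(BJ)/def2-SVP in the gas phase was 15.4 kcal/mol too high.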